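How high is the barrier of this step, and how far does that number differ from one level of theory to another?

Let us read the bonds off the drawn step, `CCC[CH2:6][OH:4].C[C:9](c1ncco1)=[O:5]>>CCC[CH:6]=[O:4].C[C@H:9](c1ncco1)[OH:5]`: H6-C9 and H4-O5 form, H6-C6 and O4-H4 break. So H6 leaves C6 and ends on C9, while H4 leaves O4 and ends on O5. Each of the two molecules on the left gives a hydrogen or takes one at two neighbouring atoms. On one side, C6-O4 rises to a double bond. On the other, C9-O5 drops to a single bond. The second molecule also carries a five-membered ring of carbon, nitrogen and oxygen atoms, and none of that ring's bonds is among those that have to change.

The step drawn here, read from left to right, is an uncatalysed transfer of two hydrogens from an alcohol to a carbonyl group.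

The saddle point and the minima on both sides were optimised at B3LYP-D3(BJ)/def2-SVP, and every other level you will meet here is a single point on those geometries. That leaves three questions for us. How high does the saddle point lie above the separated molecules? What is the energy balance between the two sides of the step? And by how much does each single point differ from the level of the geometry?

Unless something else is named, an energy here is an electronic energy at B3LYP-D3(BJ)/def2-SVP in the gas phase and a barrier is counted from the separated molecules.

We begin with the level that produced the geometry, which gives a barrier of 20.3 kcal/mol in electronic energy above the separated molecules at B3LYP-D3(BJ)/def2-SVP in the gas phase. The next single point brings a barrier of 23.4 kcal/mol in electronic energy above the separated molecules at B3LYP-D3(BJ)/6-31G(d)//B3LYP-D3(BJ)/def2-SVP in the gas phase. Then comes a barrier of 26.7 kcal/mol in electronic energy above the separated molecules at M06-2X/6-31G(d)//B3LYP-D3(BJ)/def2-SVP in the gas phase. The last single point yields a barrier of 27.6 kcal/mol in electronic energy above the separated molecules at M06-2X/6-311+G(d,p)//B3LYP-D3(BJ)/def2-SVP in the gas phase.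

Now turn to the two sides of the step, the relaxed products against the relaxed starting molecules, and take the levels in that same sequence. The calculation starts here with a reaction energy that comes to 1.4 kcal/mol in electronic energy between the separate, relaxed molecules of the two sides at B3LYP-D3(BJ)/def2-SVP in the gas phase. Next stands a reaction energy that comes to 2.2 kcal/mol in electronic energy between the separate, relaxed molecules of the two sides at B3LYP-D3(BJ)/6-31G(d)//B3LYP-D3(BJ)/def2-SVP in the gas phase. The third entry is a reaction energy that comes to 0.8 kcal/mol in electronic energy between the separate, relaxed molecules of the two sides at M06-2X/6-31G(d)//B3LYP-D3(BJ)/def2-SVP in the gas phase. The sequence closes with a reaction energy that comes to 0.2 kcal/mol in electronic energy between the separate, relaxed molecules of the two sides at M06-2X/6-311+G(d,p)//B3LYP-D3(BJ)/def2-SVP in the gas phase.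

That brings us back to the saddle point and to your second question, which we can answer level by level against the geometry's own level. In electronic energy in the gas phase, the change from B3LYP-D3(BJ)/def2-SVP to B3LYP-D3(BJ)/6-31G(d)//B3LYP-D3(BJ)/def2-SVP raises the barrier, counted from the separated molecules, by 3.1 kcal/mol. Next, in electronic energy in the gas phase, the change from B3LYP-D3(BJ)/def2-SVP to M06-2X/6-31G(d)//B3LYP-D3(BJ)/def2-SVP raises the barrier, counted from the separated molecules, by 6.4 kcal/mol. Finally, in electronic energy in the gas phase, the change from B3LYP-D3(BJ)/def2-SVP to M06-2X/6-311+G(d,p)//B3LYP-D3(BJ)/def2-SVP raises the barrier, counted from the separated molecules, by 7.3 kcal/mol.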